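`[c:4]1([c:2](cc(c[cH:1]1)Cl)[Cl:5])-[c:6]1[c:8](sc([n:9]1)NC(c1c(C)nns1)=O)[CH2:7]CC`

The part that moves is the C6-C4 bond, which joins a thiazole ring to a dichlorophenyl ring. The thiazole also carries a propyl chain on C8 and, through an amide, a methyl-bearing thiadiazole ring at its far side. The whole molecule is this: `[c:4]1([c:2](cc(c[cH:1]1)Cl)[Cl:5])-[c:6]1[c:8](sc([n:9]1)NC(c1c(C)nns1)=O)[CH2:7]CC`

What happens here is a biaryl-type turn through the plane. Next to the axis, C2 bears a chlorine, C1 bears a hydrogen, C8 bears a methylene carbon and N9 is bare. Both energies and geometries were produced by OrbMol v2 (a neural network potential). Going through the plane brings C8 past C1 and N9 past C2. A second flat form, C8 beside C2, was left out.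

The forecaster began from the ortho positions of the phenyl ring and judged this crossing the kinder of the available ones, with Cl5 beside the bare N9 and the little H1 beside the methylene on C8, whose hydrogen is H7. Cl5 was expected to meet the lone pair on N9, a contact that looked mild in bulk but real as an electrostatic repulsion between electron-rich sites. H1 was expected to press against the methylene as well, though the forecaster reasoned that the thiazole splays its substituents outward and that the chain could turn its hydrogens to straddle H1 while its remaining carbons left the plane. Conjugation between the rings, it was thought, would return a little stabilisation in the flat form, and the in-plane angles could open slightly to share the load. At the start, the forecaster pictured the chlorine and the alkyl group holding the rings well twisted, yet short of perpendicular, as some overlap between the rings still paid. From these reasons came a firm figure for the starting twist and a moderate barrier, one above that of an unsubstituted aryl thiazole and far beneath that of a locked biaryl.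

The forecast can now be set against the calculation, geometry first and energy after it. The potential imitates ωB97M-V in def2-TZVPD. How far do the rings turn on this path? At the transition state the twist of one ring against the other comes to 0°; it is about 65° at the start and about 75° at the end. The forecast of 56° for the twist at the start was about 9° too narrow. The torsion angle C8-C6-C4-C2 is 180° at the saddle point. Which contacts do the edges of the passage carry? Where C8 passes C1, H7···H1 closes to 1.78 Å at the transition state. On the edge where N9 faces C2, the closest contact at the transition state is N9···Cl5 at 2.85 Å. What do the bond angle and the axis do on the way through? The angle C8-C6-C4 goes from 125° at the start to 129° at the saddle point and to 125° at the end. C6-C4 stands at 1.49 Å at the saddle, against 1.48 Å at the start and 1.48 Å at the end. What does the passage cost? Gas-phase electronic energy is meant, counted from the starting minimum. The path crosses an 11.0 kcal/mol barrier. The barrier belongs to a single initial conformer. For the barrier the guess was 4.5 kcal/mol, 6.5 kcal/mol too low. The end lies at 0.6 kcal/mol against the start, which counts as level.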